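`C[C@H:8]1[CH:3]=[C:5](c2ccc([N+](=O)[O-])cc2)[CH2:7][C:4]1=[O:6]>>C/[CH:8]=[CH:3]/[C:5](c1ccc([N+](=O)[O-])cc1)=[CH2:7].[C-:4]#[O+:6]`

`C[C@H:8]1[CH:3]=[C:5](C=O)[CH2:7][C:4]1=[O:6]>>C/[CH:8]=[CH:3]/[C:5](C=O)=[CH2:7].[C-:4]#[O+:6]`

The two reactions shown share their class: either one, taken from left to right as drawn, is a cheletropic loss of carbon monoxide from a cyclic ketone to a diene.

The 4-nitrophenyl member and the formyl member share one frame. Each left-hand side is a single molecule, a five-membered ring ketone bearing a methyl group. The ring runs from the carbonyl carbon C4 to C8, which holds the methyl group, then on through C3, C5 and C7, and closes back on C4. C3 and C5 are joined by the ring's double bond, and C7 is a methylene carbon. Each right-hand side is two molecules: an open-chain diene, and carbon monoxide, made up of C4 and O6 and drawn with a triple bond.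

Two bonds break in both reactions, C8-C4 and C7-C4. In the diene, C8-C3 rises to a double bond, C5-C7 rises to a double bond and C3-C5 drops to a single bond. C8 is a stereocentre on the left-hand side and a double-bond carbon on the right-hand side, where the C8-C3 double bond is drawn trans.

The one group that is changed stands on C5, on both sides of each reaction. Both of the bonds that C5 has in the ring change order, and C5 is next to C7, which loses its bond to C4. On the right-hand side C5 is an inner carbon of the diene, between C3 and C7. In the formyl member the group's carbonyl carbon is bonded directly to C5. In the 4-nitrophenyl member a benzene ring carbon is bonded directly to C5, and the nitro group stands opposite that carbon on the benzene ring.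

Two reaction energies within 1.0 kcal/mol of each other are too close to call; otherwise the more negative one is named as the lower; neither kind of energy has structures of its own: structures and harmonic frequencies are those of B3LYP-D3(BJ)/def2-SVP; the level B3LYP-D3(BJ)/def2-SVP and the gas phase are common to the four reaction energies; either member's reaction energy is a difference between the separate, relaxed molecules of the two sides: right-hand side less left-hand side; free energy is meant at 298.15 K, with each molecule as an ideal gas at 1 atm; where one molecule becomes two, vibration is traded for the free motion of a further molecule, and the entropy so gained puts the reaction energy in free energy below the electronic one.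

For the reaction energy in electronic energy the calculation returns 30.0 kcal/mol for the 4-nitrophenyl member and 28.5 kcal/mol for the formyl member; the two differ by 1.5 kcal/mol, with the formyl member the lower.

The reaction energies in free energy are 15.1 kcal/mol (the 4-nitrophenyl member) and 13.7 kcal/mol (the formyl member); the formyl member's reaction energy is the lower of the two, by 1.4 kcal/mol.

Subtracting the 4-nitrophenyl member's reaction energy from the formyl member's gives the energy of a formal exchange: the formyl member's reaction forwards, the 4-nitrophenyl member's backwards.

As the kind of energy changes, the 4-nitrophenyl member's reaction energy shifts by -14.9 kcal/mol, the formyl member's by -14.8 kcal/mol; the difference between the two changes by 0.1 kcal/mol, from -1.5 kcal/mol to -1.4 kcal/mol.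

Within the class (320 counted pairs from 264 reactions), by size, reaction energies shift by 14.8 kcal/mol in the median and differences change by 0.3 kcal/mol; eight in ten differences change by no more than 0.7 kcal/mol; 192 pairs can be ranked in electronic energy, and in free energy the ranking is unchanged in 163, reversed in none and lost, as too close, in 29; the pairs counted for the class include this pair.

In the case of one more pair from this class, the difference in free energy can be put equal to the one in electronic energy, a rule that is off by 0.7 kcal/mol or less eight times out of ten; the ranking is kept in 163 of 192 ranked pairs; for a single reaction energy the median shift is 14.8 kcal/mol: at least twice a difference's 0.3 kcal/mol; agreement between the two settings is counted; the accuracy of the harmonic treatment is a separate matter.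

Carried over unchanged, this pair's difference would be off by 0.1 kcal/mol, within the 0.7 kcal/mol allowed; and the formyl member keeps the lower reaction energy from electronic energy to free energy.

How often such an estimate holds was counted on some computed cases of the class; for further cases it may hold less often.

With the geometries unchanged, a better level, ωB97M-V/def2-TZVP, gives electronic reaction energies of +24.4 kcal/mol for the 4-nitrophenyl member and +24.5 kcal/mol for the formyl member. By those values the two reaction energies are too close to rank. In free energy, by the same corrections as above, they become +9.5 kcal/mol for the 4-nitrophenyl member and +9.7 kcal/mol for the formyl member, so there the two reaction energies are too close to rank.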